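A benzene ring fused to a six-membered ring holding one ring nitrogen forms the aromatic end of compound P, `[NH:7]([C:1]([C:3](C)(S(c1ccc(Cl)cc1)(=[O:4])=O)C)=[O:2])[c:5]1cc2ccccc2nc1`, and C5 of the nitrogen-bearing ring is bonded to N7. N7 also bears H7 and is bonded to the carbonyl carbon C1, which carries O2. C1 is bonded to C3, a fully substituted carbon with two methyl groups and a sulfonyl group; O4 is a sulfonyl oxygen, and the sulfur also bears a benzene ring with chlorine on the opposite ring carbon. Compound Q, `c1cc[c:10](c(c1)OC)[NH:12][C:13](=[O:11])/[CH:8]=C/c1c(c2c(oc1)cc(OC)cc2)=O`, has a benzene ring with a methoxy group, fused to a six-membered ring that holds a ring oxygen and a ketone. From the oxygen ring, a carbon-carbon double bond leads through C8 to the carbonyl carbon C13, which carries O11. C13 is bonded to N12, which bears H12 and C10 of a separate benzene ring, and a methoxy group sits on the ring carbon beside C10.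

Each shows a rotation about the carbon-nitrogen bond in an N-aryl amide. Both axes join a carbonyl carbon to a nitrogen holding one hydrogen and one aromatic carbon. The source of both geometries and energies is OrbMol v2, which is a neural network potential. At the carbonyl end, compound P has the fully substituted C3 and compound Q has the alkene carbon C8; at the aromatic end, compound P has ring hydrogens on both sides of C5, and compound Q has a methoxy group beside C10. The molecules differ in more than the groups beside the axis. In compound P, the path from O4 through the sulfur, C3, C1 and N7 to H7 can loop back into a ring of six atoms.

The side of O2 of compound P is held by C5 at the start and by H7 at the end. At the transition state C1-N7 of compound P comes to 1.43 Å; it is 1.36 Å at the start and 1.36 Å at the end. At the saddle point the contact H7···O4 of compound P comes to 2.8 Å; it is 2.0 Å at the start and 4.0 Å at the end. C3-C1 of compound P turns as well on the way, and N7-C5 of compound P turns as well on the way. Gas-phase electronic energy is meant, counted from the starting minimum. The rotation crosses a barrier of 19.3 kcal/mol for compound P. Each barrier comes from one starting conformer only. Counted from the start, the final form of compound P is 7.5 kcal/mol higher. The potential approximates ωB97M-V in def2-TZVPD.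

At the start C10 of compound Q stands on the side of O11, and at the end H12 does. C13-N12 of compound Q is 1.36 Å at the start, 1.44 Å at the saddle point and 1.37 Å at the end. C8-C13 of compound Q turns as well on the way, and a turn about N12-C10 of compound Q comes with the motion. This motion requires a climb of 13.8 kcal/mol to the saddle point for compound Q. Each molecule has a single located saddle point here, and more may exist. The second minimum of compound Q sits 4.3 kcal/mol above the first. How far apart do the two climbs stand? Compound Q passes over a barrier 5.5 kcal/mol lower than that of compound P.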